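`[CH:3]#[N+:8][S-:1].C[C:6](c1ncco1)=[O:4]`

A hydrogen atom on C3, and a methyl group and an oxazole ring on C6, are the groups at the reacting carbons of `[CH:3]#[N+:8][S-:1].C[C:6](c1ncco1)=[O:4]>>C[C@:6]1(c2ncco2)[S:1][N:8]=[CH:3][O:4]1`. The step drawn here, read from left to right, is a 1,3-dipolar cycloaddition of a nitrile sulfide to a carbonyl group. The three-atom partner `[CH:3]#[N+:8][S-:1]` is a chain in which C3 is triple-bonded to N8 and N8 is singly bonded to S1; the formal positive charge stands on N8 and the formal negative charge on S1. C3 carries the hydrogen atom as its one substituent, and S1 carries none. The other partner, `C[C:6](=[O:4])c1ncco1`, is a ketone with a double bond between C6 and O4. The oxazole ring on C6 is a five-membered ring holding one nitrogen and one oxygen, and it is attached through the ring carbon that lies between these two atoms. Its bonds are absent from the list of bonds that change.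

The two ends of the chain add across the two ends of the carbonyl group, and two bonds form. C3-O4 joins the chain's carbon end to the carbonyl oxygen, while S1-C6 joins its sulfur end to the carbonyl carbon. The O4-C6 bond drops to a single bond, and C3-N8, triple as drawn in the reactant, is drawn as a double bond in the product. The product `C[C@@:6]1(c2ncco2)[O:4][CH:3]=[N:8][S:1]1` holds a new five-membered ring and carries no formal charges. C6 is now a stereocentre that bears the methyl group, the oxazole ring, S1 and O4, and C3 bears its hydrogen atom, O4 and N8.

Electronic energies in the gas phase, barriers from the separated molecules; both levels on geometries from B3LYP-D3(BJ)/def2-SVP. At M06-2X/def2-TZVP this step's barrier is 8.7 kcal/mol, at ωB97M-V/def2-TZVP 7.1 kcal/mol: a move by -1.6 kcal/mol. In its class, 35 steps computed alike, the same change comes to -1.9 kcal/mol in the median and to between -2.6 kcal/mol and -1.4 kcal/mol in eight of ten: this step lies inside that span. The barrier at M06-2X/def2-TZVP with the class's median added came within 0.7 kcal/mol of the barrier at ωB97M-V/def2-TZVP in eight of ten or more of these steps: allow for as much on a next step of the class. For this step too the sum came within the allowance: 6.8 kcal/mol, 0.3 kcal/mol from its barrier at ωB97M-V/def2-TZVP; without the median added the miss is 1.6 kcal/mol; this step is itself among the 35 steps counted.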